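What happens to the atoms in `N#C[C-:6]([N+:8](c1ccccc1)=[CH2:3])[C:7](C1OCCO1)=[O:1]>>N#C[C:6]1=[C:7](C2OCCO2)[O:1][CH2:3][N:8]1c1ccccc1`, what is its barrier, and what does that say for a next step of its class? C6 bears a formal negative charge and the cyano group, and it is bonded to N8 and to the carbonyl carbon C7. N8 bears a formal positive charge and the phenyl group, and a double bond joins it to C3, a methylene end. C7 is doubly bonded to O1 and also bears the acetal carbon of a dioxolane ring, a five-membered ring with two oxygen atoms. C3 and O1 are the two ends of a chain of five atoms: C3, N8, C6, C7, O1. As drawn, from left to right, this step is a ring closure of an acyl azomethine ylide to a 4-oxazoline. C3-O1 forms between the methylene end and the carbonyl oxygen, and this new bond closes the chain into a ring of five atoms. Of the bonds as drawn, this one forms and none breaks. N8-C3 drops to a single bond, and C7-O1 drops to a single bond. C6-C7 rises to a double bond. In `N#C[C:6]1=[C:7](C2OCCO2)[O:1][CH2:3][N:8]1c1ccccc1`, the new ring holds O1 and N8, linked through C3, and its double bond has the cyano group on C6 and the dioxolane ring on C7. N8 now has three single bonds, and the two formal charges of the reactant are gone. Gas phase, electronic energies, barriers from the reactant at its lowest located minimum; the geometries come from B3LYP-D3(BJ)/def2-SVP. 7.5 kcal/mol at M06-2X/def2-TZVP, 5.2 kcal/mol at ωB97M-V/def2-TZVP: this step's barrier moves by -2.3 kcal/mol between the two. Over 55 steps of the class, computed alike, that change has a median of -2.7 kcal/mol; its middle eight tenths run from -2.9 kcal/mol to -2.1 kcal/mol: this step lies inside that span. The ωB97M-V/def2-TZVP barrier of a next step computed alike is estimated from its M06-2X/def2-TZVP barrier by adding the class's median, and 0.6 kcal/mol is the allowance: among the steps counted the allowance covered eight of ten or more. If nothing is added, this step's barrier at M06-2X/def2-TZVP is 2.3 kcal/mol off the one at ωB97M-V/def2-TZVP; the median puts the sum at 4.8 kcal/mol, a distance of 0.4 kcal/mol: within the allowance. This step does not belong to the 55 steps counted.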